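The forecaster reasoned from the structures in `FC(F)[CH2:3][OH:1].C[C:4](C)=[N:5]c1cccc(F)c1>>FC(F)[CH:3]=[O:1].C[CH:4](C)[NH:5]c1cccc(F)c1` that the substituents would work against an easy transfer. As drawn, from left to right, this step is an uncatalysed transfer of two hydrogens from an alcohol to an imine. Partner A is `[OH:1][CH2:3]C(F)F`, which bears H1, O1, C3 and H3, and partner B is `C[C:4](C)=[N:5]c1cccc(F)c1`, which bears C4 and N5.

On partner A, C3 carries the hydroxyl group and a difluoromethyl group. On partner B, C4 carries two methyl groups and is doubly bonded to N5, which bears a fluorinated aryl ring. Reading the two sides of the equation, H3-C3 and O1-H1 break, H3-C4 and H1-N5 form, C3-O1 rises to a double bond and C4-N5 drops to a single bond.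

The forecaster argued that the difluoromethyl group would pull electron density away from C3 and make H3 a poor hydride donor. It reasoned that the two methyl groups on C4 would feed electrons into the acceptor carbon. The aryl ring on N5 was thought to lower the basicity of N5 and make the capture of H1 less favorable. The forecaster concluded that neither partner would offer acid or base help and that the barrier should carry all of these handicaps. The forecaster reasoned that the polar oxygen-hydrogen bond would give up H1 slightly sooner than the bond from C3 would give up H3, mistaking the carbon-hydrogen bond for the stiffer one when in fact the oxygen-hydrogen bond is stiffer. It expected both of these bonds to be elongated at the transition state. The forecaster concluded that the transition state should lie in the middle of the path with both transfers under way and neither complete.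

Now the calculation, starting with the energy. Unless the sentence names something else, read every energy as electronic energy at ωB97M-V/def2-TZVP on geometries from B3LYP-D3(BJ)/def2-SVP in the gas phase and every barrier as measured from the complex of the two partners. The energy balance of the step comes to a reaction energy of 13.2 kcal/mol in electronic energy between the minima at the two ends of the path at ωB97M-V/def2-TZVP//B3LYP-D3(BJ)/def2-SVP in the gas phase. Getting the two molecules into the shape of the saddle point costs each a price: the electronic distortion energy of partner A at B3LYP-D3(BJ)/def2-SVP in the gas phase, 88.4 kcal/mol, is larger than that of partner B, 11.2 kcal/mol. The 88.4 kcal/mol of electronic energy to distort partner A, the 11.2 kcal/mol of electronic energy to distort partner B and the electronic interaction energy of -83.1 kcal/mol between them add up to the barrier of 16.5 kcal/mol in electronic energy above the separated molecules at B3LYP-D3(BJ)/def2-SVP in the gas phase. For the step itself, the calculation gives a 38.3 kcal/mol barrier in electronic energy above the complex of the two partners at ωB97M-V/def2-TZVP//B3LYP-D3(BJ)/def2-SVP in the gas phase. The blind forecast of 35.0 kcal/mol for the barrier in electronic energy above the complex of the two partners at ωB97M-V/def2-TZVP//B3LYP-D3(BJ)/def2-SVP in the gas phase was 3.3 kcal/mol too low.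

Next come the atoms themselves at the top of that climb. Charges are IAO charges and bond orders are Wiberg bond orders in the IAO basis, at B3LYP-D3(BJ)/def2-SVP. Partner A opens the path with an H3-C3 distance of 1.11 Å at the reactant end of the path and arrives at an H3-C3 distance of 1.26 Å at the transition state. The forecast of 1.38 Å for H3-C3 was 0.12 Å too long. On the oxygen side of the same partner, the structure goes from an O1-H1 distance of 0.99 Å at the reactant end of the path to an O1-H1 distance of 1.56 Å at the transition state. The forecast of 1.15 Å for O1-H1 was 0.41 Å too short.

The hydrogens in transit are also held by partner B, which shows an H3-C4 distance of 1.51 Å and an H1-N5 distance of 1.08 Å. In bond orders, partner A shows H3-C3 with a bond order of 0.58 and O1-H1 with a bond order of 0.18. The two heavy-atom bonds stand at C3-O1 with a bond order of 1.34 and C4-N5 with a bond order of 1.32. Measured against the whole path, H3-C3 stands at 38% of its change in bond order, and O1-H1 stands at 78% of its change in bond order. On the receiving side, H3-C4 stands at 35% of its change in bond order, and H1-N5 stands at 76% of its change in bond order. The four bonds come with a synchronicity of 0.76 at the transition state. On average the four forming and breaking bonds stand at 57% of their change in bond order at the transition state. The blind forecast that the transition state would be central holds: the saddle point is central.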